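Notes to self on `C[c:6]1[cH:9][n:1][c:7](N)[nH:8]1>>[H]/[N:8]=[C:6](\C)[CH:9]1[N:1]=[C:7]1N`: a methyl group sits on C6, an amino group on C7, one hydrogen on C9 and one on N8, and N1 bears no hydrogen.

The bonds that change in this step: a carbon-carbon bond forms, an aromatic carbon-nitrogen bond breaks, two aromatic carbon-nitrogen bonds become double bonds, an aromatic carbon-carbon bond becomes a single bond and an aromatic carbon-nitrogen bond becomes a single bond; the members of its class, steps that start from one molecule, drawn from two public data sets and recomputed here, share this pattern. Membership goes by the changing bonds and by which of them share an atom, not by what else the molecule bears; the largest member has 9 non-hydrogen atoms.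

The reactant `C[c:6]1[cH:9][n:1][c:7](N)[nH:8]1` is an imidazole, a five-membered aromatic ring that runs C6, C9, N1, C7, N8 and back to C6. C7 and C9 are both bonded to N1 in this ring, and the new bond C7-C9 forms between them. N8-C7 breaks, so the five-membered ring opens there. C6-C9 drops to a single bond. C9-N1 drops to a single bond as well. N8-C6 rises to a double bond. The product `[H]/[N:8]=[C:6](\C)[CH:9]1[N:1]=[C:7]1N` has a new three-membered ring of C7, C9 and N1, with a double bond from C7 to N1 and the amino group on C7. C9 bears a hydrogen and an open chain: C6 with the methyl group, ending in the imine nitrogen N8, which carries one hydrogen.

In this class one molecule passes through the saddle point; its barriers here are measured from the minimum at the reactant end of the path, at B3LYP-D3(BJ)/def2-SVP, gas phase, on that level's own geometries and harmonic frequencies. The zero-point energy is the vibrational energy left at absolute zero; the saddle point's share less the starting point's is added to the electronic barrier. A correction of -3.8 kcal/mol leads from this step's barrier of 89.0 kcal/mol in electronic energy to 85.2 kcal/mol with zero-point energy. Over 51 counted steps of the class: a median correction of -3.8 kcal/mol, -4.5 kcal/mol to -3.1 kcal/mol for four in five; this step's correction lies inside that range. A margin of 0.7 kcal/mol around the electronic barrier less 3.8 kcal/mol took in at least four in five of these steps: keep it for a further step. Applied here the rule yields 85.2 kcal/mol, the calculation 85.2 kcal/mol; that leaves 0.0 kcal/mol, which is inside the margin.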